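`CN(C)[C:7]([O:4][C@H:9](C)[CH:5]=[CH2:2])=[CH2:8]`

The ring of six atoms in which the bonds change runs C8, C7, O4, C9, C5, C2 in this reaction: `CN(C)[C:7]([O:4][C@H:9](C)[CH:5]=[CH2:2])=[CH2:8]>>CN(C)[C:7](=[O:4])[CH2:8][CH2:2]/[CH:5]=[CH:9]/C`. The reactant is an ether whose oxygen, O4, joins two carbon arms. On one side stands C7, which carries a dimethylamino group and is double-bonded to the methylene end C8. On the other side stands C9, a stereocentre with a methyl group and one hydrogen, joined to C5, which is double-bonded to the methylene end C2. The two methylene ends, C8 and C2, are the atoms that meet: C8-C2 forms in this step, and O4-C9 breaks. In the same step C7-O4 rises to a double bond and C8-C7 drops to a single bond, while C5-C2 drops to a single bond and C9-C5 rises to a double bond. The product is an open-chain amide. C7 now bears a carbonyl oxygen beside the dimethylamino group, C8 and C2 are a pair of linked methylene groups, and C9 is no longer a stereocentre: it bears the methyl group on an (E) double bond to C5.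

For this reaction's class there is a card (a summary in numbers, counted over reactions of one class), made from 41 reactions that we computed ourselves; as drawn, each is a Claisen-type [3,3]-sigmatropic rearrangement of an allyl vinyl or allyl aryl ether, sulfide or amine; without exception they start from an allyl vinyl ether with a group on its oxygen-bearing allyl carbon and a methoxy or dimethylamino group on its oxygen-bearing vinyl carbon; where a reaction has more than one path, the card counts the one that passes through a chair-shaped saddle point and forms the new stereogenic double bond in the (E) form. At ωB97M-V/def2-TZVP//B3LYP-D3(BJ)/def2-SVP in the gas phase, all energies are electronic; a barrier counts from the minimum at the reactant end of the path. 20.5 kcal/mol is the card's median barrier, and 18.9 kcal/mol to 23.7 kcal/mol holds eight of ten of its barriers. As an estimate for a member left out, the median of the others has a mean absolute error of 1.6 kcal/mol; for 68% of the members it lies within two kcal/mol. Left out in its turn, this reaction is given 20.5 kcal/mol. Computed for this reaction itself, the barrier is 23.4 kcal/mol. This barrier lies inside the span in which eight of ten of the card's barriers lie. The estimate came out 2.9 kcal/mol too low, a miss larger than the card's mean error of 1.6 kcal/mol. At the saddle point, the card has C8-C2 between 2.41 Å and 2.64 Å in eight of ten reactions and estimates 2.53 Å; calculated: 2.43 Å; the card has O4-C9 between 1.83 Å and 1.89 Å in eight of ten reactions and estimates 1.87 Å; calculated: 1.88 Å.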